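Bonds to account for in `CC/[CH:6]=[CH:1]/[CH2:2][Se@@:8](C)=[O:9]>>CC[C@@H:6]([CH:1]=[CH2:2])[O:9][Se:8]C`: C6-O9 forms and C2-Se8 breaks. The reactant is a selenoxide with a stereocentre at selenium: Se8 carries a methyl group, the doubly bonded O9 and the methylene carbon C2. C2 is joined to C1, and C1 is double-bonded to C6, the far end of the allyl part. C1 and C6 each bear one hydrogen, C6 also bears an ethyl group, and that ethyl group and C2 stand trans across the double bond. At the transition state, C6, C1, C2, Se8 and O9 form a ring of five atoms. In the same step, C1-C2 rises to a double bond, C6-C1 drops to a single bond and Se8-O9 drops to a single bond. The product is a selenenate ester: C6 is a new stereocentre bearing O9, C2 is the methylene end of a vinyl group, and Se8 is two-coordinate, held to O9 and its methyl group.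

33 reactions that we have computed ourselves make up a card (a summary in numbers, counted over reactions of one class) of this reaction's class: each is, as drawn, a [2,3]-sigmatropic rearrangement of an allylic sulfoxide or selenoxide (the Mislow-Evans type); without exception they start from allyl methyl selenoxide, or an allyl methyl selenoxide with a group on the middle carbon or an (E) group on the far end carbon of the allyl part. At ωB97M-V/def2-TZVP//B3LYP-D3(BJ)/def2-SVP in the gas phase, all energies are electronic; a barrier counts from the minimum at the reactant end of the path. On the card the middle eight tenths of the barriers run from 14.9 kcal/mol to 19.0 kcal/mol, around a median of 16.5 kcal/mol. Estimating each member by the median of all the others gives a mean absolute error of 1.3 kcal/mol, and 82% of the members come out within two kcal/mol. The card's estimate for this reaction, made without it, comes to 16.6 kcal/mol. The barrier that the calculation finds for this reaction is 15.1 kcal/mol. Of the card's barriers eight in ten fill a range, and this one lies inside it. The estimate missed by 1.5 kcal/mol, too high; that is about as large as the card's mean error of 1.3 kcal/mol. At the saddle point, C6-O9 spans 2.06 Å to 2.15 Å over the card's middle eight tenths, is estimated at 2.12 Å and calculated at 2.14 Å; C2-Se8 spans 2.42 Å to 2.60 Å over the card's middle eight tenths, is estimated at 2.51 Å and calculated at 2.49 Å.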